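Bonds to make and break, for later use, in this step: `CC(=O)[N-:8][N+:1](C)=[CH2:9].C[C:2]#[C:5]Br>>CC(=O)[N:8]1[N:1](C)[CH2:9][C:5](Br)=[C:2]1C`. The step drawn here, read from left to right, is a 1,3-dipolar cycloaddition of an azomethine imine to an alkyne.

The new bonds are C9-C5 and N8-C2, and each joins an atom of one molecule to an atom of the other. No bond is lost outright. C9-N1 drops to a single bond, and C5-C2, triple on the left, is a double bond on the right.

The left side has two molecules. The azomethine imine `[CH2:9]=[N+:1](C)[N-:8]C(C)=O` has its formal positive charge on N1, which also carries a methyl group, and its formal negative charge on N8, which carries an acetyl group. C9 is its methylene end, double-bonded to N1 as drawn. The alkyne `C[C:2]#[C:5]Br` has a methyl group on C2 and a bromine on C5.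

Reading the new bonds against those groups: C9-C5 ties the methylene end to the bromine-bearing alkyne carbon, and N8-C2 ties the acetyl-bearing nitrogen to the methyl-bearing alkyne carbon.

The right side has one molecule, `CC(=O)[N:8]1[C:2](C)=[C:5](Br)[CH2:9][N:1]1C`, a five-membered ring with two neighbouring nitrogens. Neither formal charge of the left side appears in this drawing. The ring's one double bond is C5-C2, and N1 forms no new bond in this step.

In this class two molecules become one; everything here is at B3LYP-D3(BJ)/def2-SVP in the gas phase, the geometries and harmonic frequencies too; each reaction energy is the difference between the separate, relaxed molecules of the two sides: what the product side has, less what the reactant side has; each species counts as an ideal gas at 1 atm, 298.15 K. This step's reaction energy: -69.1 kcal/mol in electronic energy, -52.0 kcal/mol in free energy; the correction is +17.1 kcal/mol. +14.1 kcal/mol is the entropy term by itself: two freely moving molecules have become one, which trades translation and rotation for vibration; beside the entropy term stands +3.0 kcal/mol of zero-point energy and thermal enthalpy. Class aside, over 22,021 computed steps in which two molecules become one, none larger than 28 non-hydrogen atoms, the median of the corrections is +18.1 kcal/mol and four in five fall between +16.1 kcal/mol and +19.7 kcal/mol; for a step whose class is not counted, that gives: electronic reaction energy plus 18.1 kcal/mol, margin 2.0 kcal/mol. That margin comes from the classes counted, most of them cycloadditions, and does not hold for every class: many steps that join two molecules add only about 15 kcal/mol. In this one class 137 steps are counted: median correction +18.1 kcal/mol, four fifths of them between +16.6 kcal/mol and +19.4 kcal/mol; this step's own correction lies inside that range. With the class known, add 18.1 kcal/mol to a further step's electronic reaction energy to get the one in free energy, with a margin of 1.5 kcal/mol, that range's farthest reach from its median; the margins told here describe the correction's spread, not the reaction energy's accuracy. For this step the count of molecules alone leads to -51.0 kcal/mol, the calculation to -52.0 kcal/mol: a gap of 1.0 kcal/mol, inside the count's margin of 2.0 kcal/mol. The class's rule yields -69.1 kcal/mol plus 18.1 kcal/mol, that is -51.0 kcal/mol, and leaves 1.0 kcal/mol to the computed -52.0 kcal/mol: inside the class's margin of 1.5 kcal/mol; on this step neither rule is the closer.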